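`C=C/[CH:9]=[N+:3](/C)[O-:6].NC(=O)[CH:1]=[CH2:7]`

Five atoms form the ring in which everything happens, and a sceptic wants them named: C9, N3 and O6 from one partner, C1 and C7 from the other. The first partner is `C=C/[CH:9]=[N+:3](/C)[O-:6]`. Its C9 is doubly bonded to N3, N3 bears a methyl group and a formal positive charge, O6 bears the formal negative charge, and a vinyl group hangs on C9. The second partner is `NC(=O)[CH:1]=[CH2:7]`, an alkene whose C1 bears the amide group and whose C7 is the methylene end. The product is `C=C[C@H:9]1[N:3](C)[O:6][C@H:1](C(N)=O)[CH2:7]1`, a five-membered ring with nitrogen and oxygen as neighbours.

What must change can be read off these drawings. C9-C7 forms and O6-C1 forms, which makes two new bonds. C9-N3 drops to a single bond, and C7-C1 drops to a single bond. The reacting atoms make a ring of five at the transition state, and the arrangement studied is the endo one.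

The drawings leave several things open. How high is the barrier? Where along the path does the transition state lie? Does the path pause anywhere between reactants and product? How long are the two new bonds at a given point, and how much bonding do they carry there?

To speak of bonding at all, a measure has to be agreed: the charges are IAO charges and the bond orders are of Wiberg's kind, in the IAO basis. To speak of energy, a convention is needed as well: energies are given in electronic energy at B3LYP-D3(BJ)/def2-SVP in the gas phase, unless something else is named, and a barrier is counted from the complex of the two partners.

Begin near the reactant end, and look at the two gaps that must close, one between carbon atoms and one between oxygen and carbon. In the calculation, at 27% of the stretch of the path in which the bonds change the electronic energy at B3LYP-D3(BJ)/def2-SVP in the gas phase is 11.9 kcal/mol above the complex of the two partners, with C9-C7 at 2.34 Å (bond order 0.19), O6-C1 at 2.31 Å (0.15).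

The next thing to know is the top of the climb and its place on the path. On its place, the transition state lies at 50% of the stretch of the path in which the bonds change. Counted by the bonds themselves, judged by how far the bond changes have come, the transition state is central. The climb to that point comes out as a barrier in electronic energy above the complex of the two partners at B3LYP-D3(BJ)/def2-SVP in the gas phase that comes to 16.8 kcal/mol. A sceptic asks what a second method makes of the same geometries, and it returns a barrier in electronic energy above the complex of the two partners at ωB97M-V/def2-TZVP//B3LYP-D3(BJ)/def2-SVP in the gas phase that comes to 18.8 kcal/mol.

Is there a resting place anywhere on the way? As computed, the path runs in one stage.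

Each new bond also has its own midpoint, and each can be located separately. For the carbon-carbon bond, C9-C7 is half changed at 50% of the stretch of the path in which the bonds change. For the oxygen-carbon bond, O6-C1 is half changed at 61% of that stretch.

What remains is the product end, where the question is what the two distances and the energy have become once the ring is all but closed. There, at 96% of the stretch of the path in which the bonds change the electronic energy at B3LYP-D3(BJ)/def2-SVP in the gas phase is 4.9 kcal/mol below the complex of the two partners, with C9-C7 at 1.59 Å (bond order 0.93), O6-C1 at 1.62 Å (0.82).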